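On seeing `COC(=O)C[C:1]#[N+:2][S-:9].N#CC[CH:4]=[CH2:6]>>COC(=O)C[C:1]1=[N:2][S:9][CH2:6][C@@H:4]1CC#N`, the forecaster thought of a high-energy, short-lived dipole meeting a nearly unactivated alkene. The step drawn here, read from left to right, is a 1,3-dipolar cycloaddition of a nitrile sulfide to an alkene. Partner A is `COC(=O)C[C:1]#[N+:2][S-:9]`, which bears C1, N2 and S9, and partner B is `[CH2:6]=[CH:4]CC#N`, which bears C4 and C6.

Before any number, read the drawing with me. C1 carries the methylene that leads to the ester group, and N2 stands between C1 and S9. In partner B, C4 bears the methylene that leads to the cyano group, and C6 is the terminal carbon. The product is a five-membered ring. Two new bonds close it, C1-C4 and S9-C6, while C4-C6 drops to a single bond and C4 becomes a stereocentre. C1-N2 is drawn as a double bond in the product.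

Now put yourself in the forecaster's chair. How high should the barrier be? The forecaster reasoned that a dipole of this kind would have a small gap to typical alkenes, so the barrier should be low even for this plain partner. In the forecaster's view, the ester group would act mostly as an inert substituent. The cyano group, one methylene away from the double bond, should lower the alkene orbitals only slightly. The forecaster concluded that this lack of strong activation on either side would keep the barrier from being very small.

What about the two contacts? The forecaster reasoned that large sulfur with its diffuse lone pairs would form long bonds, so S9-C6 should stay noticeably longer than C1-C4 at the transition state.

And where on the path should that transition state sit? The forecaster expected considerable energy to be released as a reactive dipole became a stable heterocycle. It concluded that the transition state should be early, with both forming bonds still distant from their final lengths.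

Now let us turn to the calculation. It locates a saddle point with a single imaginary frequency of 364i cm-1, and the path has a single stage. You will want the energy scale next: energies are given in electronic energy at PBE0-D3(BJ)/def2-TZVP//B3LYP-D3(BJ)/def2-SVP in the gas phase, unless something else is named, and a barrier is counted from the separated molecules. For the climb, the calculation has a barrier in electronic energy above the separated molecules at PBE0-D3(BJ)/def2-TZVP//B3LYP-D3(BJ)/def2-SVP in the gas phase that comes to 4.4 kcal/mol. The blind forecast of 11.0 kcal/mol for the barrier in electronic energy above the separated molecules at PBE0-D3(BJ)/def2-TZVP//B3LYP-D3(BJ)/def2-SVP in the gas phase was 6.6 kcal/mol too high. For the step as a whole, you can write down a reaction energy in electronic energy between the separate, relaxed molecules of the two sides at PBE0-D3(BJ)/def2-TZVP//B3LYP-D3(BJ)/def2-SVP in the gas phase that comes to -55.5 kcal/mol.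

Look now at the carbon-carbon contact, where the optimised structure has C1-C4 measuring 2.29 Å at the transition state. The forecast of 2.25 Å for C1-C4 was 0.04 Å too short, which counts as a hit. Move to the sulfur end of the dipole's new ring, and you read S9-C6 measuring 2.69 Å. The forecast of 2.50 Å for S9-C6 was 0.19 Å too short. For scale, the path ends with C1-C4 measuring 1.53 Å at the product end of the path and S9-C6 measuring 1.85 Å.

What do the electrons say? Bond orders are Wiberg bond orders in the IAO basis and charges are IAO charges, at B3LYP-D3(BJ)/def2-SVP. The saddle point carries a bond order of 0.27 for C1-C4 at the transition state and a bond order of 0.28 for S9-C6, and the bonds already present stand at a bond order of 2.18 for C1-N2 and a bond order of 1.65 for C4-C6. Has charge moved between the partners? Partner A has given up 0.05 e of charge at the transition state, and partner B has taken up 0.05 e of charge at the transition state. On the sulfur, you can set a charge of -0.12 e on S9 at the reactant end of the path beside a charge of 0.06 e on S9 at the transition state.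

What does it cost to bring the partners into this geometry? The electronic distortion energy of partner A at B3LYP-D3(BJ)/def2-SVP in the gas phase, 15.4 kcal/mol, is larger than that of partner B, 7.5 kcal/mol. Opposite that cost stands an electronic interaction energy of -21.6 kcal/mol between the two distorted partners at the transition state at B3LYP-D3(BJ)/def2-SVP in the gas phase.

Watch the atoms as they cross the saddle point: C1-C4 makes up 77% of the stretching of the two forming bonds in the imaginary mode, and S9-C6 makes up 23% of the stretching of the two forming bonds in the imaginary mode.

Finally, how far along the path are we? C1-C4 has made 28% of its change in bond order at the transition state, and S9-C6 has made 29% of its change in bond order. S9-C6 and C1-C4 are about equally far along at the transition state, with a synchronicity of 0.98 at the transition state. The blind forecast that the transition state would be early holds: this is an early transition state.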